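On seeing `CO[C@@H:2]([CH:1]=[CH2:9])[CH2:3][C:4](OC)=[CH2:8]>>CO/[CH:2]=[CH:1]/[CH2:9][CH2:8][C:4](OC)=[CH2:3]`, the forecaster reasoned that the methoxy group on C2 should weaken C2-C3. Reading the drawing for myself: C2 carries that methoxy group and is bonded to C1 and C3, and C1 is double-bonded to C9. C3 is bonded to C4, which carries a second methoxy group and is double-bonded to C8. C9-C8 forms and C2-C3 breaks. In the drawn product C1-C2 rises to a double bond and C3-C4 rises to a double bond, while C9-C1 drops to a single bond and C4-C8 drops to a single bond.

As drawn, from left to right, this step is a Cope rearrangement.

The ring of the transition state has six atoms: C1, C2, C3, C4, C8 and C9. They lie roughly as in the boat form of cyclohexane, not as in its chair form.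

The forecaster reasoned that the boat should pay an extra penalty against a chair. It expected the methoxy group on C2 to stabilise the developing allyl-like fragment and to lower the barrier. The forecaster thought that the methoxy group on C4 should add some further stabilisation of the cyclic transition state. The forecaster judged that the barrier should lie under that of the unsubstituted boat, and that it should stay clearly above a substituted chair.

For the geometry, the forecaster expected the breaking C2-C3 to be longer than the forming C9-C8 because of the donor on C2. On position along the path, the forecaster thought that the product should lie under the reactant in energy, and that this should pull the transition state toward the reactant side. It reasoned that the loosening at C2 should work against that pull. The forecaster concluded that the transition state should be central, roughly midway between reactant and product.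

Now the calculation, energies to begin with. Unless something else is named, an energy here is an electronic energy at ωB97X-D/def2-TZVP on geometries from B3LYP-D3(BJ)/def2-SVP in the gas phase and a barrier is counted from the reactant at its lowest located minimum. The two ends of the step are separated by a -4.0 kcal/mol reaction energy at ωB97X-D/def2-TZVP//B3LYP-D3(BJ)/def2-SVP in the gas phase, in electronic energy, between the reactant and the product, each at its lowest located minimum. Next, how high the step climbs. The calculation arrives at a barrier of 45.5 kcal/mol at ωB97X-D/def2-TZVP//B3LYP-D3(BJ)/def2-SVP in the gas phase, in electronic energy, above the reactant at its lowest located minimum. The blind forecast of 34.0 kcal/mol for the barrier in electronic energy above the reactant at its lowest located minimum at ωB97X-D/def2-TZVP//B3LYP-D3(BJ)/def2-SVP in the gas phase lies 11.5 kcal/mol under the calculated value.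

Geometry next, taking the new bond as the starting point. That bond finishes with a C9-C8 distance of 1.55 Å at the product end of the path. The optimised saddle structure has a C9-C8 distance of 2.25 Å at the transition state. The forecast of 2.15 Å for C9-C8 is 0.10 Å shorter than the calculated value and counts as a hit.

Then the bond that goes. It starts out with a C2-C3 distance of 1.55 Å at the reactant end of the path. The same optimised structure has a C2-C3 distance of 2.16 Å at the transition state. The forecast of 2.25 Å for C2-C3 is 0.09 Å longer than the calculated value and counts as a hit. Setting the two side by side, C2-C3 at the transition state, 2.16 Å, is shorter than C9-C8, 2.25 Å. The forecast that C2-C3 would be the longer of the two does not hold.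

What happens on the atoms at the ends of the breaking bond? By bond order is meant the Wiberg bond order in the IAO basis, by charge the IAO charge, at B3LYP-D3(BJ)/def2-SVP. The calculation assigns a charge of 0.10 e on C2 at the reactant end of the path and a charge of 0.08 e on C2 at the transition state. For its partner there is a charge of -0.27 e on C3 at the reactant end of the path and a charge of -0.36 e on C3 at the transition state.

How far have the bonds got? The new bond has a bond order of 0.37 for C9-C8, and the breaking one has a bond order of 0.43 for C2-C3. The bonds that are drawn as becoming double carry a bond order of 1.34 for C1-C2 and a bond order of 1.36 for C3-C4. The bonds that are drawn as becoming single carry a bond order of 1.53 for C9-C1 and a bond order of 1.43 for C4-C8. C9-C8 has covered 37% of the way to its product bond order, and C2-C3 has covered 55% of the way to its product bond order. The two forming and breaking bonds have made 46% of their change in bond order on average. Between the two bonds the calculation has a synchronicity of 0.81 at the transition state. Along the path the bonds change in one stage. On where the saddle point stands between the two ends, the blind forecast that the transition state would be central holds: the transition state is central.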